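`C[C:1]1(C)[CH2:3][N:7](c2ccc([N+](=O)[O-])cc2)[C:4]1=O>>C[C:1](C)=[CH2:3].O=[N+]([O-])c1ccc([N:7]=[C:4]=O)cc1`

`COc1ccc([N:7]2[CH2:3][C:1](C)(C)[C:4]2=O)cc1>>COc1ccc([N:7]=[C:4]=O)cc1.C[C:1](C)=[CH2:3]`

The two reactions drawn here belong to one class: read from left to right, each is a [2+2] cycloreversion of a beta-lactam to an alkene and an isocyanate.

What stays the same in both reactions is the ring and the bonds that change in it. Each reactant holds a four-membered ring of C1, C3, N7 and C4. C4 is the carbonyl carbon, bonded to C1 and to N7. C1 carries two methyl groups, and C3 is a methylene carbon between C1 and N7. As drawn, two ring bonds break, C1-C4 and C3-N7, and no bond forms between atoms that were apart. Of the two ring bonds that remain, C1-C3 rises to a double bond, and N7-C4 rises to a double bond as well.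

The one change between the 4-nitrophenyl member and the 4-methoxyphenyl member is the group on N7. That group is an aryl ring bonded directly to N7, an atom that loses a bond in the reaction. The 4-nitrophenyl member has a nitro group on this ring, and the 4-methoxyphenyl member has a methoxy group, each at the ring carbon opposite the one bonded to N7. Neither substituent stands on a reacting atom or next to one.

The products are an alkene and an isocyanate. The alkene, with its two methyl groups on C1, is the same molecule from both members. The isocyanate holds N7, C4 and the carbonyl oxygen in a chain, and N7 keeps the aryl ring of its member.

Both members' barriers are counted from the reactant at its lowest located minimum; each structure is optimised at B3LYP-D3(BJ)/def2-SVP, and the harmonic frequencies are computed on it at the same level; the numbers compared are barriers at B3LYP-D3(BJ)/def2-SVP in the gas phase; no lower barrier is named where the two lie within 1.0 kcal/mol; the free energies are for 298.15 K, each molecule taken as an ideal gas at 1 atm.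

In electronic energy the calculation gives 56.8 kcal/mol for the 4-nitrophenyl member and 55.3 kcal/mol for the 4-methoxyphenyl member: the two lie 1.5 kcal/mol apart, and the 4-methoxyphenyl member has the lower barrier.

In free energy, the 4-nitrophenyl member has a barrier of 52.6 kcal/mol and the 4-methoxyphenyl member one of 52.5 kcal/mol; the gap, 0.1 kcal/mol, is too close to call.

The change from electronic energy to free energy moves the 4-nitrophenyl member's barrier by -4.2 kcal/mol and the 4-methoxyphenyl member's by -2.8 kcal/mol; the 4-methoxyphenyl member's barrier less the 4-nitrophenyl member's makes a gap of -1.5 kcal/mol before the change and of -0.1 kcal/mol after, a move of 1.4 kcal/mol.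

Across 41 counted pairs of 32 reactions in this class, the same change of the kind of energy moves a barrier by 4.2 kcal/mol in the median and a pair's gap by 0.6 kcal/mol, sizes without sign; eight of ten gaps move by 1.0 kcal/mol or less; where the gap is called in electronic energy, in 12 pairs, the order holds in free energy in 8, turns in none and is too close to call in 4; this pair is one of those counted.

Turning to a further pair of the class, carry the gap over from electronic energy to free energy unchanged and allow 1.0 kcal/mol, which covers eight cases of ten; the barriers themselves move at least twice as far: 4.2 kcal/mol in the median against 0.6 kcal/mol; these numbers are on the change of the kind of energy alone, not on how true the harmonic treatment is.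

For this pair the gap's move is 1.4 kcal/mol: beyond the 1.0 kcal/mol that covers eight cases of ten; the pair's order, called in electronic energy, comes too close to call in free energy.

How often such an estimate holds was counted on some computed cases of the class; for further cases it may hold less often.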